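`C[c:1]1[n:5][n:3][n:7](-c2ccccc2-c2ccccc2Cl)[n:9]1`

How does this tetrazole give up its dinitrogen, and how high is the barrier on the way?

Good question, so let us begin with the drawing. A methyl group sits on C1, and a biaryl group sits on N7. The aryl ring on N7 carries a second ring on the carbon next to its point of attachment, and that second ring carries a chlorine at the same kind of position. N5 and N3 carry no substituent, and neither does N9. The ring has five atoms, with N5 between C1 and N3 and with N9 between C1 and N7. Here is the reaction as drawn: `C[c:1]1[n:5][n:3][n:7](-c2ccccc2-c2ccccc2Cl)[n:9]1>>C[C:1]#[N+:9][N-:7]c1ccccc1-c1ccccc1Cl.[N:5]#[N:3]`. The step drawn here, read from left to right, is a loss of dinitrogen from a 2-substituted tetrazole to a nitrile imine. Read the two sides against each other and two bonds break, C1-N5 and N7-N3. N5 and N3 leave as dinitrogen, while C1, N9 and N7 remain joined in the other product with both of their groups.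

Now take a forecaster who saw only these structures. The forecaster reasoned that N7-N3 was a weak nitrogen-nitrogen single bond. The forecaster judged C1-N5 to be a relatively strong bond in the carbon-nitrogen double-bond system of the ring. So it expected N7-N3 to change before C1-N5. The forecaster pictured one continuous passage through a single transition state, with no intermediate. It reasoned that the reaction was close to thermoneutral, so the transition state should be central. The forecaster reasoned that the ring would give up its stabilisation before the triple bond of dinitrogen was complete, and it guessed a barrier from that.

Two conventions come in here. Unless something else is named, an energy here is an electronic energy at B3LYP-D3(BJ)/def2-SVP in the gas phase and a barrier is counted from the minimum at the reactant end of the path. The charges are IAO charges and the bond orders are of Wiberg's kind, in the IAO basis.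

Look at N7-N3 and C1-N5 partway up the climb. At 49% of the stretch of the path in which the bonds change, the electronic energy at B3LYP-D3(BJ)/def2-SVP in the gas phase is 32.8 kcal/mol above the minimum at the reactant end of the path, with C1-N5 at 1.55 Å (bond order 0.86), N7-N3 at 2.12 Å (0.43). Do these two bonds change together or one after the other? The blind forecast that N7-N3 would change before C1-N5 along the path holds: along the path N7-N3 changes before C1-N5. N7-N3 reaches half of its change at 31% of the stretch of the path in which the bonds change, and C1-N5 reaches half of its change at 56% of that stretch. On the shape of the whole change, the blind forecast that the path would run in one stage holds: along the path the bonds change in one stage.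

Where does the transition state lie? The transition state is reached at 61% of the stretch of the path in which the bonds change. The blind forecast that the transition state would be central does not hold: at the transition state the two breaking bonds stand, on average, at 68% of their change in bond order; under 40% counts as early and over 60% as late, so it is late; the per cent of the stretch measures something else, the place on the way.

How high is that point? The calculation gives a 44.8 kcal/mol barrier at ωB97M-V/def2-TZVP//B3LYP-D3(BJ)/def2-SVP in the gas phase, in electronic energy, above the minimum at the reactant end of the path. Beside it stands a 36.2 kcal/mol barrier at B3LYP-D3(BJ)/def2-SVP in the gas phase, in electronic energy, above the minimum at the reactant end of the path. The blind forecast of 42.0 kcal/mol for the barrier in electronic energy above the minimum at the reactant end of the path at B3LYP-D3(BJ)/def2-SVP in the gas phase was 5.8 kcal/mol too high.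

On the other side of the saddle, C1-N5 and N7-N3 are again the bonds to look at. At 76% of the stretch of the path in which the bonds change, the electronic energy at B3LYP-D3(BJ)/def2-SVP in the gas phase is 32.4 kcal/mol above the minimum at the reactant end of the path, with C1-N5 at 2.04 Å (bond order 0.25), N7-N3 at 2.31 Å (0.17). From the point at 76% of that stretch the energy has 16.5 kcal/mol yet to fall to the minimum at the product end of the path. The step comes with a 15.9 kcal/mol reaction energy at B3LYP-D3(BJ)/def2-SVP in the gas phase, in electronic energy, between the minima at the two ends of the path. At this level, in electronic energy, the step is more uphill than the forecaster's guess of close to thermoneutral.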